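The bonds to be made and broken can be read from the atom labels of the reaction as drawn, `c1ccc([C:3]([CH:8]=[C:10]=[O:6])=[O:4])cc1.C[C:7](C(F)F)=[O:1]>>C[C@:7]1(C(F)F)[O:4][C:3](c2ccccc2)=[CH:8][C:10](=[O:6])[O:1]1`. As drawn, from left to right, this step is a [4+2] cycloaddition of an alpha-oxoketene with a carbonyl compound to a 1,3-dioxin-4-one. Two bonds form, O4-C7 and C10-O1, and no pair of bonded atoms comes apart: each remaining drawn change is a change of bond order between atoms that stay joined. In the alpha-oxoketene `[O:6]=[C:10]=[CH:8][C:3](=[O:4])c1ccccc1`, C3 bears a phenyl group, is double-bonded to O4 and is single-bonded to C8. C8 bears one hydrogen and is double-bonded to C10, and C10 is double-bonded to O6. These three atoms are the ketene unit, and the benzoyl carbonyl group stands on its C8 end. The chain of O4, C3, C8 and C10 supplies four atoms of the new ring, with O4 and C10 as its two ends. In the carbonyl compound `C[C:7](=[O:1])C(F)F`, a ketone, C7 is double-bonded to O1 and bears a methyl group and a difluoromethyl group. C7 and O1 are the two atoms that span those ends: O4 bonds to C7, and C10 bonds to O1. Along the chain, O4-C3 drops to a single bond, C3-C8 rises to a double bond and C8-C10 drops to a single bond; in the ketone, C7-O1 drops to a single bond. The product `C[C@@:7]1(C(F)F)[O:1][C:10](=[O:6])[CH:8]=[C:3](c2ccccc2)[O:4]1` holds a new six-membered ring with two ring oxygens, O1 and O4, both on C7. C7 now bears these two oxygens, the methyl group and the difluoromethyl group, and is drawn as a stereocentre of one configuration. C3 bears the phenyl group and O4 and stands in a ring double bond to C8, and C10 bears O6, O1 and C8. Electronic energies in the gas phase, barriers from the complex of the two partners; both levels on geometries from B3LYP-D3(BJ)/def2-SVP. The two molecules first bind to a complex that lies 7.1 kcal/mol below them at M06-2X/def2-TZVP; from the separated molecules the saddle point stands at 4.6 kcal/mol: the barriers here count from the complex, where the climb starts. -1.3 kcal/mol: by so much this step's barrier moves from M06-2X/def2-TZVP, 11.7 kcal/mol, to ωB97M-V/def2-TZVP, 10.4 kcal/mol. That move has a median of -1.1 kcal/mol in its class (248 steps computed alike) and runs from -1.5 kcal/mol to -0.7 kcal/mol in eight of ten: this step lies inside that span. Add the class's median to a barrier at M06-2X/def2-TZVP: in eight of ten or more of these steps the sum lay within 0.4 kcal/mol of the barrier at ωB97M-V/def2-TZVP; on a next step of the class allow for as much. This step's own sum, 10.6 kcal/mol, misses its barrier at ωB97M-V/def2-TZVP by 0.2 kcal/mol: within the allowance; taken as it is, the barrier at M06-2X/def2-TZVP misses that at ωB97M-V/def2-TZVP by 1.3 kcal/mol; this step is itself among the 248 steps counted.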